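The question: how does the step `C[Se@@:1](=[O:5])[CH:6]1CC(C=O)(C=O)[CH2:4]1>>C[Se:1][OH:5].O=CC1(C=O)C[CH:6]=[CH:4]1` run from its reactant end to its product end, where does its transition state lie, and how high is its barrier?

The reactant end holds `C[Se@@:1](=[O:5])[CH:6]1CC(C=O)(C=O)[CH2:4]1`, a four-membered carbon ring. C6, one ring carbon, carries Se1, and Se1 carries a methyl group and the oxygen O5. C4 is the ring neighbour of C6 and bears H4 along with a second hydrogen. The other ring neighbour of C4 bears two formyl groups, and a methylene group links that carbon to C6. The product side holds two molecules: `C[Se:1][OH:5]`, in which O5 on Se1 bears H4, and `O=CC1(C=O)C[CH:6]=[CH:4]1`, the four-membered ring with its two formyl groups and a double bond between C4 and C6.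

The step drawn here, read from left to right, is a selenoxide syn elimination.

Reading the two sides against each other gives the bonds in play. H4-O5 forms. H4-C4 breaks. C6-Se1 breaks. C4-C6 rises to a double bond, and Se1-O5 drops to a single bond. So two bonds break and one forms, and H4 passes from carbon to oxygen.

Two things are open along the path: the place of the transition state and the order in which the bonds change. For the answer, bond orders are Wiberg bond orders in the IAO basis and charges are IAO charges. Unless something else is named, an energy here is an electronic energy at B3LYP-D3(BJ)/def2-SVP in the gas phase and a barrier is counted from the minimum at the reactant end of the path.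

Where does the transition state lie? The transition state is reached at 37% of the stretch of the path in which the bonds change. How high does it stand? The calculation finds a barrier of 20.4 kcal/mol above the minimum at the reactant end of the path, in electronic energy at B3LYP-D3(BJ)/def2-SVP in the gas phase. Beside it stands a barrier of 27.3 kcal/mol above the minimum at the reactant end of the path, in electronic energy at ωB97M-V/def2-TZVP//B3LYP-D3(BJ)/def2-SVP in the gas phase. How far have the bonds come there, by their orders? Early or late is judged here by the bond orders: on average the three forming and breaking bonds have come 51% of their way at the transition state (early under 40%, late over 60%), which makes it central; the place on the way, in per cent of the stretch, is a second measure.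

Do H4-C4 and H4-O5 change together or one after the other? Along the path H4-C4 and H4-O5 change together. Are the two level at the transition state? H4-C4 and H4-O5 are about equally far along at the transition state. And at what point of the stretch does C6-Se1 reach its midway mark? C6-Se1 is half changed at 40% of the stretch of the path in which the bonds change.

On the descent from that saddle, the atoms to look at are H4, C4, O5, Se1 and C6. The point at 50% of the stretch of the path in which the bonds change has an electronic energy at B3LYP-D3(BJ)/def2-SVP in the gas phase of 16.2 kcal/mol above the minimum at the reactant end of the path, with 1.02 Å for H4-O5 (bond order 0.71), 1.70 Å for H4-C4 (0.16), 2.51 Å for C6-Se1 (0.29). The same labels, H4-O5, H4-C4 and C6-Se1, are the ones to read at the next point. The point at 99% of that stretch has an energy of 7.1 kcal/mol, with 0.98 Å for H4-O5 (bond order 0.81), 1.98 Å for H4-C4 (0.06), 2.97 Å for C6-Se1 (0.08).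

The point at 99% of that stretch is not the path's end: its energy stands 3.9 kcal/mol above the minimum at the product end of the path. The step has a reaction energy that comes to 3.2 kcal/mol between the minima at the two ends of the path, in electronic energy at B3LYP-D3(BJ)/def2-SVP in the gas phase.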